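`C[C:4]1(C)[O:8][CH:5]=[C:1]1c1ccc(Cl)cc1`

Student: When this ring opens, how far has the O8-C4 bond stretched by the time the molecule stands at the top of the barrier?

Tutor: Let us read the drawing carefully and work toward that, starting with the reaction itself: `C[C:4]1(C)[O:8][CH:5]=[C:1]1c1ccc(Cl)cc1>>C[C:4](C)=[C:1](c1ccc(Cl)cc1)[CH:5]=[O:8]`

As drawn, from left to right, this step is a four-electron ring opening of a 2H-oxete.

The reactant is a four-membered ring. Walk around it: O8 is joined to C4 and to C5, C5 is double-bonded to C1, and C1 is joined to C4. C4 carries two methyl groups, C1 carries the chlorophenyl ring, and C5 carries one hydrogen. One bond on the drawing breaks, O8-C4, and none forms. The rest of the change is a shift of bond type around the old ring: O8-C5 rises to a double bond, C1-C4 rises to a double bond, and C5-C1 drops to a single bond.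

That leaves several open questions. How long is the breaking bond at the transition state? Have the other three bonds changed by then? Does charge collect on O8 or on C4? How high is the climb, and where does the step end?

Take the length. The path opens with O8-C4 measuring 1.50 Å at the reactant end of the path and reaches O8-C4 measuring 2.09 Å at the transition state.

Length alone tells us little about bonding, so we turn to bond orders. By bond order is meant the Wiberg bond order in the IAO basis, by charge the IAO charge, at B3LYP-D3(BJ)/def2-SVP. The saddle point has a bond order of 0.40 for O8-C4 at the transition state, and O8-C4 has covered 59% of the way to its product bond order. For the three bonds around the ring, the saddle point carries a bond order of 1.43 for O8-C5, a bond order of 1.14 for C1-C4 and a bond order of 1.42 for C5-C1.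

Where does that place the saddle point between the two ends? This is a central transition state, and the path runs in one stage.

Now the two atoms of the breaking bond. The reactant end of the path has O8 with a charge of -0.37 e at the reactant end of the path and C4 with a charge of 0.26 e. At the saddle point, the calculation has O8 with a charge of -0.46 e at the transition state and C4 with a charge of 0.27 e.

Now we can ask about energy. Unless something else is named, an energy here is a free energy (harmonic, 1 M) at ωB97M-V/def2-TZVP on geometries from B3LYP-D3(BJ)/def2-SVP in the gas phase, and a barrier is counted from the reactant at its lowest located minimum. For this ring opening, the calculation gives a barrier of 26.3 kcal/mol at ωB97M-V/def2-TZVP//B3LYP-D3(BJ)/def2-SVP in the gas phase, in free energy (harmonic, 1 M), above the reactant at its lowest located minimum.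

And the open-chain product? The computed step ends with a reaction energy of -18.2 kcal/mol at ωB97M-V/def2-TZVP//B3LYP-D3(BJ)/def2-SVP in the gas phase, in free energy (harmonic, 1 M), between the reactant and the product, each at its lowest located minimum.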